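In `CC(=O)[N-:4]/[N+:9](C)=[N:1]/C.CO/[CH:8]=[CH:3]/C>>CO[C@H:8]1[N:1](C)[N:9](C)[N:4](C(C)=O)[C@@H:3]1C`, an acetyl group sits on N4, a methyl group on N9 and a methyl group on N1, and on the other partner a methoxy group sits on C8 and a methyl group on C3. N4 carries the negative charge and N9 the positive one, and N9 is the middle nitrogen, joined to both N4 and N1.

The step drawn here, read from left to right, is a 1,3-dipolar cycloaddition of an azimine to an alkene.

Reading the drawing across, N1-C8 forms and N4-C3 forms. N1-N9 drops to a single bond and C8-C3 drops to a single bond. The product is a five-membered ring of three nitrogens and two carbons. This path runs through the exo transition state. Endo and exo go by the alkene's methyl group here, and not by its ether group.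

How hard is the climb? The forecaster reasoned that the methoxy group would make the alkene a good electron donor. It reasoned that the acetyl group would pull density from the dipole and lower the dipole's empty orbital. The two partners should then be reasonably matched. The forecaster thought azimines would be reactive dipoles by nature, with a poorly stabilized positive nitrogen in the middle. The forecaster concluded that these effects should keep the barrier down.

The energy of the whole step was argued separately. The forecaster reasoned that trading two pi bonds for two carbon-nitrogen sigma bonds would pay well. It expected the lone pairs of three adjacent nitrogens in the product to repel one another. It also expected the dipole to give up its delocalization across the acetyl group. The forecaster concluded that the step should still release energy after this balance.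

Now to the calculation. What follows is electronic energy at ωB97M-V/def2-TZVP on geometries from B3LYP-D3(BJ)/def2-SVP in the gas phase wherever nothing else is named, with each barrier counted from the separated molecules. The calculation gives a barrier of 16.6 kcal/mol in electronic energy above the separated molecules at ωB97M-V/def2-TZVP//B3LYP-D3(BJ)/def2-SVP in the gas phase. The blind forecast of 17.0 kcal/mol for the barrier in electronic energy above the separated molecules at ωB97M-V/def2-TZVP//B3LYP-D3(BJ)/def2-SVP in the gas phase was 0.4 kcal/mol too high, which counts as a hit.

The same structures can be read at several levels. In the calculation, on the geometries optimised at B3LYP-D3(BJ)/def2-SVP, the saddle point's and those of the minima on both sides, the barrier in electronic energy above the separated molecules in the gas phase comes to 9.1 kcal/mol at B3LYP-D3(BJ)/def2-SVP, 15.6 kcal/mol at B3LYP-D3(BJ)/def2-TZVP, 8.1 kcal/mol at PBE0-D3(BJ)/def2-SVP, 13.9 kcal/mol at PBE0-D3(BJ)/def2-TZVP and 16.6 kcal/mol at ωB97M-V/def2-TZVP.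

Take the level that made the geometries as the reference point. Going from B3LYP-D3(BJ)/def2-SVP to B3LYP-D3(BJ)/def2-TZVP//B3LYP-D3(BJ)/def2-SVP, in electronic energy in the gas phase, raises the barrier, counted from the separated molecules, by 6.5 kcal/mol. Next, going from B3LYP-D3(BJ)/def2-SVP to PBE0-D3(BJ)/def2-SVP//B3LYP-D3(BJ)/def2-SVP, in electronic energy in the gas phase, lowers the barrier, counted from the separated molecules, by 1.1 kcal/mol. After that, going from B3LYP-D3(BJ)/def2-SVP to PBE0-D3(BJ)/def2-TZVP//B3LYP-D3(BJ)/def2-SVP, in electronic energy in the gas phase, raises the barrier, counted from the separated molecules, by 4.7 kcal/mol.

The continuum solvent models come last, starting with the polar medium. Going from the gas phase to a conductor-like polarizable continuum model of acetonitrile at B3LYP-D3(BJ)/def2-SVP, in electronic energy, raises the barrier, counted from the separated molecules, by 4.0 kcal/mol. Beside it, going from the gas phase to the SMD (solvation model based on density) continuum model of acetonitrile at B3LYP-D3(BJ)/def2-SVP, in electronic energy, raises the barrier, counted from the separated molecules, by 3.6 kcal/mol. For the other medium, going from the gas phase to a conductor-like polarizable continuum model of toluene at B3LYP-D3(BJ)/def2-SVP, in electronic energy, raises the barrier, counted from the separated molecules, by 2.3 kcal/mol. Its second model completes the set: going from the gas phase to the SMD (solvation model based on density) continuum model of toluene at B3LYP-D3(BJ)/def2-SVP, in electronic energy, raises the barrier, counted from the separated molecules, by 1.5 kcal/mol.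

Where does the step lead? The path closes with a reaction energy in electronic energy between the minima at the two ends of the path at B3LYP-D3(BJ)/def2-SVP in the gas phase that comes to -27.0 kcal/mol. The calculation also has a reaction energy in electronic energy between the minima at the two ends of the path at ωB97M-V/def2-TZVP//B3LYP-D3(BJ)/def2-SVP in the gas phase that comes to -32.7 kcal/mol. Last comes a reaction energy in electronic energy between the separate, relaxed molecules of the two sides at ωB97M-V/def2-TZVP//B3LYP-D3(BJ)/def2-SVP in the gas phase that comes to -47.0 kcal/mol. The blind forecast of -26.0 kcal/mol for the reaction energy in electronic energy between the separate, relaxed molecules of the two sides at ωB97M-V/def2-TZVP//B3LYP-D3(BJ)/def2-SVP in the gas phase was 21.0 kcal/mol too high.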